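I start from the drawing: `C/[N+:6]([O-:4])=[CH:2]/c1cccc(Cl)c1.FC(F)(F)C[C:3]#[CH:1]>>C[N:6]1[O:4][CH:1]=[C:3](CC(F)(F)F)[C@H:2]1c1cccc(Cl)c1`. C2 bears a hydrogen and an aryl ring with a chlorine in the meta position. N6 bears a methyl group and the oxygen O4. N6 has a positive formal charge and O4 a negative one. C3 bears a trifluoroethyl group, with a methylene between C3 and the trifluoromethyl group. C1 bears a hydrogen and is the terminal alkyne carbon.

The step drawn here, read from left to right, is a 1,3-dipolar cycloaddition of a nitrone to an alkyne.

C2-C3 forms and O4-C1 forms. C2-N6 drops to a single bond. C3-C1 is triple on the left and double on the right. The drawn product has a five-membered ring of N6, O4, C1, C3 and C2.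

Now I ask how hard this step should be. The forecaster reasoned that the trifluoroethyl group would lower the alkyne orbitals and speed the step. It reasoned that the methylene would damp that effect. It thought that conjugation of the aryl ring would raise the barrier a little. The forecaster thought that bending the terminal carbon would leave an alkyne less reactive than an alkene. For the overall energy, the forecaster reasoned that trading the triple bond and the nitrone pi system for two sigma bonds and a ring double bond would release energy. It reasoned that lost conjugation in the nitrone and at the aryl ring would take some of that back.

I need a convention before any energy: unless the sentence names something else, read every energy as electronic energy at ωB97M-V/def2-TZVP on geometries from B3LYP-D3(BJ)/def2-SVP in the gas phase and every barrier as measured from the separated molecules.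

I commit to the plain number. The climb comes to a barrier of 13.6 kcal/mol above the separated molecules, in electronic energy at ωB97M-V/def2-TZVP//B3LYP-D3(BJ)/def2-SVP in the gas phase. The blind forecast of 16.0 kcal/mol for the barrier in electronic energy above the separated molecules at ωB97M-V/def2-TZVP//B3LYP-D3(BJ)/def2-SVP in the gas phase came out 2.4 kcal/mol too high.

Next I change the kind of energy, one term at a time. With zero-point energy I have a barrier of 14.7 kcal/mol above the separated molecules, in electronic energy with zero-point energy at ωB97M-V/def2-TZVP//B3LYP-D3(BJ)/def2-SVP in the gas phase. Enthalpy puts it at a barrier of 14.3 kcal/mol above the separated molecules, in enthalpy at ωB97M-V/def2-TZVP//B3LYP-D3(BJ)/def2-SVP in the gas phase.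

The free energy of activation is the difference in free energy between the saddle point and the starting state, the quantity that transition-state theory ties to the rate.

The harmonic treatment gives a barrier of 27.7 kcal/mol above the separated molecules, in free energy (harmonic, 1 atm) at ωB97M-V/def2-TZVP//B3LYP-D3(BJ)/def2-SVP in the gas phase. Treating the low modes after Grimme gives a barrier of 29.1 kcal/mol above the separated molecules, in free energy (low modes after Grimme, 1 atm) at ωB97M-V/def2-TZVP//B3LYP-D3(BJ)/def2-SVP in the gas phase. Then I switch the standard state. The harmonic treatment now gives a barrier of 25.8 kcal/mol above the separated molecules, in free energy (harmonic, 1 M) at ωB97M-V/def2-TZVP//B3LYP-D3(BJ)/def2-SVP in the gas phase. The low modes after Grimme now give a barrier of 27.2 kcal/mol above the separated molecules, in free energy (low modes after Grimme, 1 M) at ωB97M-V/def2-TZVP//B3LYP-D3(BJ)/def2-SVP in the gas phase.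

Where does the count begin? So far I have started from the separated molecules. The two partners can also sit together as a complex. Counting from there, I get a barrier of 21.2 kcal/mol above the complex of the two partners, in electronic energy at ωB97M-V/def2-TZVP//B3LYP-D3(BJ)/def2-SVP in the gas phase. In free energy, that zero gives a barrier of 23.0 kcal/mol above the complex of the two partners, in free energy (low modes after Grimme, 1 atm) at ωB97M-V/def2-TZVP//B3LYP-D3(BJ)/def2-SVP in the gas phase.

Last, where does the step lead? The path ends with a -41.7 kcal/mol reaction energy between the minima at the two ends of the path, in electronic energy at ωB97M-V/def2-TZVP//B3LYP-D3(BJ)/def2-SVP in the gas phase. A second figure is a -37.5 kcal/mol reaction energy between the minima at the two ends of the path, in electronic energy at B3LYP-D3(BJ)/def2-SVP in the gas phase. The relaxed molecules give a -49.2 kcal/mol reaction energy between the separate, relaxed molecules of the two sides, in electronic energy at ωB97M-V/def2-TZVP//B3LYP-D3(BJ)/def2-SVP in the gas phase. The blind forecast of -40.0 kcal/mol for the reaction energy in electronic energy between the separate, relaxed molecules of the two sides at ωB97M-V/def2-TZVP//B3LYP-D3(BJ)/def2-SVP in the gas phase came out 9.2 kcal/mol too high.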